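What becomes of the bonds in `[cH:4]1[cH:11][cH:7][n:8][n:5][cH:10]1.CCS[CH:3]=[CH2:1]>>CCS[C@@H:3]1[C@@H:10]2[CH:4]=[CH:11][C@@H:7]([N:8]=[N:5]2)[CH2:1]1`, and what stands at the reacting atoms?

In `[cH:4]1[cH:11][cH:7][n:8][n:5][cH:10]1`, a six-membered ring with two neighbouring nitrogens, the reacting carbons C7 and C10 stand next to N8 and N5 respectively, and each carries one hydrogen. In `CCS[CH:3]=[CH2:1]`, the alkene carbon C3 bears the ethylthio group through its sulfur, and C1 is a methylene end. The step drawn here, read from left to right, is a Diels-Alder reaction of an azine with an alkene or allene.

The ring is symmetric as drawn, so C7 and C10 are interchangeable; the two alkene ends differ by the sulfur group. The product side holds one molecule, `CCS[C@@H:3]1[C@@H:10]2[CH:4]=[CH:11][C@@H:7]([N:8]=[N:5]2)[CH2:1]1`. Two bonds form: C7-C1 joins the methylene end to the ring, and C10-C3 joins the sulfur-bearing carbon to it. No bond breaks outright. C1-C3 drops to a single bond. In the former ring, N8-N5 rises to a double bond and C4-C11 rises to a double bond, while C7-N8, N5-C10, C11-C7 and C4-C10 each drop to a single bond. C7 and C10 are now the bridgeheads of a bicyclic skeleton with three bridges of two atoms each. The product is drawn with a defined configuration at C3, C7 and C10.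

Throughout this class two molecules become one; energies, geometries and harmonic frequencies alike come from B3LYP-D3(BJ)/def2-SVP, gas phase; both reaction energies are differences between the separate, relaxed molecules of the two sides, product side less reactant side; each species counts as an ideal gas at 1 atm, 298.15 K. A correction of +16.8 kcal/mol leads from this step's reaction energy of -7.8 kcal/mol in electronic energy to 9.0 kcal/mol in free energy. The entropy term alone comes to +13.8 kcal/mol: the product is one molecule where two moved and turned freely, and that motion is now vibration; the rest of the correction, +3.0 kcal/mol, is zero-point energy and thermal enthalpy. Leaving the class aside and counting all 22,021 computed steps in which two molecules become one, none larger than 28 non-hydrogen atoms, the middle one of the corrections is +18.1 kcal/mol; four in five stay between +16.1 kcal/mol and +19.7 kcal/mol; a step of an unknown class can go by this: add 18.1 kcal/mol to its electronic reaction energy, give or take 2.0 kcal/mol. That count is mostly of cycloadditions, though, and a whole class of any kind can lie outside its margin, often at about 15 kcal/mol. Narrowed to this class (586 counted steps) the median correction is +18.7 kcal/mol and four in five fall between +17.4 kcal/mol and +20.2 kcal/mol; this step's own correction lies under that range. With the class known, add 18.7 kcal/mol to a further step's electronic reaction energy to get the one in free energy, with a margin of 1.5 kcal/mol, as far as that range reaches from the median; both margins are on the correction between the two kinds of energy, neither on the level's own error. Here the rule by the count of molecules yields 10.3 kcal/mol and the calculation 9.0 kcal/mol: a gap of 1.3 kcal/mol, inside that rule's margin of 2.0 kcal/mol. The class's rule on this step: -7.8 kcal/mol plus 18.7 kcal/mol gives 10.9 kcal/mol, 1.9 kcal/mol from the computed 9.0 kcal/mol, outside the class's margin of 1.5 kcal/mol; on this step the rule by the count of molecules is the closer of the two.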